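`[H]/N=[C:2](\C)[O:5]/[C:7](C)=[CH:3]/N`

The ring of reacting atoms at the saddle point has four members, C2, O5, C7 and C3, and all four can be found in the reaction as drawn: `[H]/N=[C:2](\C)[O:5]/[C:7](C)=[CH:3]/N>>[H]/N=[C:2](\C)[CH:3](N)[C:7](C)=[O:5]`. Sorted by what happens to the bonds, this step stands with steps that start from one molecule, from a public data set, recomputed at one level, in which likewise a carbon-carbon bond forms, a carbon-oxygen bond breaks, a carbon-oxygen single bond becomes a double bond and a carbon-carbon double bond becomes a single bond. The class takes in which changing bonds share an atom and leaves out all else in a structure; in size the members go up to 10 non-hydrogen atoms.

What is the starting molecule? It is one open chain with O5 as its link, bonded to C2 and to C7. C2 carries a methyl group and a double bond to an imine nitrogen, which bears one hydrogen. C7 carries a methyl group and a double bond to C3. C3 carries one hydrogen and an amino group.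

Which bonds change, and between which atoms? C2-C3 forms, joining the imine carbon to the end of the carbon-carbon double bond that bears the amino group. C2-O5 breaks. C7-O5 rises to a double bond, and C7-C3 drops to a single bond.

What is new in the product? C7 is now a ketone carbon, with O5 as its carbonyl oxygen beside its methyl group. C3 now bears C2, C7, the amino group and one hydrogen, and C2 bears C3 in place of O5.

Both barriers count from the minimum at the reactant end of the path, at B3LYP-D3(BJ)/def2-SVP in the gas phase, with geometries and harmonic frequencies of that level; in this class one molecule passes through the saddle point. Zero-point energy is what a molecule's vibrations keep at absolute zero; a barrier takes in its change from starting point to saddle point. This step's barrier: 55.2 kcal/mol in electronic energy, 52.5 kcal/mol with zero-point energy; the correction is -2.7 kcal/mol. 79 steps of the class are counted: their median correction is -2.3 kcal/mol, and four of five run from -3.1 kcal/mol to -1.4 kcal/mol; this step's correction lies inside that range. An estimate for a further step of the class: its electronic barrier with 2.3 kcal/mol taken off, give or take 0.9 kcal/mol; at least four counted steps in five bear that out. What the median correction gives here, 52.9 kcal/mol, misses the computed 52.5 kcal/mol by 0.4 kcal/mol: inside the margin.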